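The methyl member is drawn as `C[C@@:10]12[CH:8]=[CH:4][C@@H:3]([CH2:1][CH2:5]1)[C:6](C)=[C:9]2C#N>>C[c:10]1[cH:8][cH:4][cH:3][c:6](C)[c:9]1C#N.[CH2:1]=[CH2:5]`, and the chloro member starts from `C[C:6]1=[C:9](C#N)[C@@:10]2(Cl)[CH:8]=[CH:4][C@@H:3]1[CH2:1][CH2:5]2`. C10 is a bridgehead carbon, and it carries the group that varies: a methyl group in one member, a chlorine atom in the other. C9, next to it, bears the cyano group, C6 bears a methyl group, and C3, the other bridgehead, bears a hydrogen. C10-C5 and C3-C1 break in the same step. C1 and C5 leave as ethylene, and the remaining ring ends as `Cc1cccc(C)c1C#N` in the methyl member and `Cc1cccc(Cl)c1C#N` in the chloro member. The change therefore sits on an atom that loses a bond.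

What should chlorine in place of the methyl group do to the barrier? The forecaster assumed the same driving force in both members, and it reasoned that any difference would come from the transition state. Chlorine was expected to help the breaking of C10-C5 in two ways. Its low-lying carbon-chlorine antibonding orbital should accept density from the stretching bond. Its lone pairs should donate into the p orbital emerging at C10. A methyl group would offer no such lone-pair donation. The forecaster also expected the chloro reactant to gain on flattening. The forecaster concluded that the chloro member would have the lower barrier, and it guessed a figure for the gap.

Unless something else is named, an energy here is an electronic energy at ωB97M-V/def2-TZVP on geometries from B3LYP-D3(BJ)/def2-SVP in the gas phase and a barrier is counted from the reactant at its lowest located minimum. As to the order of the two members, the blind forecast that the chloro member would have the lower barrier does not hold: the barrier in electronic energy above the reactant at its lowest located minimum at ωB97M-V/def2-TZVP//B3LYP-D3(BJ)/def2-SVP in the gas phase for the methyl member, 36.4 kcal/mol, is lower than that for the chloro member, 37.6 kcal/mol. The blind forecast of 1.5 kcal/mol for the gap by which the chloro member would lie below the other, both barriers taken in electronic energy above the reactant at its lowest located minimum at ωB97M-V/def2-TZVP//B3LYP-D3(BJ)/def2-SVP in the gas phase, came out 2.7 kcal/mol too large. Put side by side, the barrier in electronic energy above the reactant at its lowest located minimum at ωB97M-V/def2-TZVP//B3LYP-D3(BJ)/def2-SVP in the gas phase of the chloro member lies 1.2 kcal/mol above that of the methyl member.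

What do the two breaking bonds do at each transition state? The bond to ask about is C10-C5, on the atom that carries the varied group, and then C3-C1 at the other bridgehead. Bond orders are Wiberg bond orders in the IAO basis, at B3LYP-D3(BJ)/def2-SVP. At the transition state of the methyl member, C3-C1 and C10-C5 are about equally far along, and C10-C5 and C3-C1 are about equally far along at the transition state of the chloro member.

How far has each bond come in the two members, and how evenly? Here the two members are about the same in the mean share of their change in bond order that the two breaking bonds have made, the share of its change in bond order that C10-C5 has made, the share of its change in bond order that C3-C1 has made and the synchronicity, all at the transition state.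

Where on the path does the saddle point stand? The transition state is central in both members.

Where does the step end? For the separated products, the reaction energy in electronic energy between the separate, relaxed molecules of the two sides at ωB97M-V/def2-TZVP//B3LYP-D3(BJ)/def2-SVP in the gas phase for the chloro member, 5.7 kcal/mol, is higher than that for the methyl member, 4.2 kcal/mol.

A second pair of barriers comes from the geometry optimisations themselves: the barrier in electronic energy above the reactant at its lowest located minimum at B3LYP-D3(BJ)/def2-SVP in the gas phase for the methyl member, 29.9 kcal/mol, and that for the chloro member, 30.8 kcal/mol, are about the same.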